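As drawn, the diene `[CH2:8]=[CH:3][C:7](=[CH2:1])OC` carries a methoxy group on C7, one of its two inner carbons, and C1 beside it is a bare methylene end, as is C8 at the other end of the diene. The thiocarbonyl partner `[S:9]=[CH:5]c1ccccc1` has a phenyl ring and one hydrogen on C5, which is double-bonded to the sulfur S9. The whole step reads `CO[C:7]([CH:3]=[CH2:8])=[CH2:1].c1ccc([CH:5]=[S:9])cc1>>CO[C:7]1=[CH:3][CH2:8][S:9][C@H:5](c2ccccc2)[CH2:1]1`. As drawn, from left to right, this step is a hetero-Diels-Alder reaction of a diene with a thiocarbonyl compound. The product side holds one molecule, `CO[C:7]1=[CH:3][CH2:8][S:9][C@H:5](c2ccccc2)[CH2:1]1`, a six-membered ring of five carbons and one sulfur. Two bonds form. C1-C5 is a new carbon-carbon bond, and C8-S9 is a new carbon-sulfur bond. This pairing puts the methylene C1 between the carbon with the phenyl ring and the carbon with the methoxy group, while sulfur is joined to the methylene C8. Three drawn double bonds are gone: C1-C7 drops to a single bond, C3-C8 drops to a single bond, and C5-S9 drops to a single bond. C7-C3 rises to a double bond, which places the one double bond of the new ring at the methoxy carbon. C5 becomes a stereocentre, drawn as a single configuration.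

Geometries, harmonic frequencies and energies are all computed at B3LYP-D3(BJ)/def2-SVP in the gas phase; for both reaction energies the reactant side's energy is taken off the product side's: a difference between the separate, relaxed molecules of the two sides; throughout this class two molecules become one; each species counts as an ideal gas at 1 atm, 298.15 K; what is called the entropy term is minus the temperature times the change of entropy: plus where entropy is lost, minus where it is gained. This step's reaction energy: -35.8 kcal/mol in electronic energy, -18.6 kcal/mol in free energy; the correction is +17.2 kcal/mol. +14.2 kcal/mol is the entropy term by itself: two freely moving molecules have become one, which trades translation and rotation for vibration; the remaining +3.0 kcal/mol of the correction comes from zero-point energy and thermal enthalpy. Whatever the class, over 30,148 computed steps in which two molecules become one, the largest with 28 non-hydrogen atoms, the corrections centre on a median of +18.1 kcal/mol, with four in five between +16.0 kcal/mol and +19.8 kcal/mol; for a similar step of a class not counted here the rule by the count of molecules says: add 18.1 kcal/mol to its electronic reaction energy; margin 2.1 kcal/mol. That margin comes from the classes counted, most of them cycloadditions, and does not hold for every class: many steps that join two molecules add only about 15 kcal/mol. In this class by itself 160 steps are counted: a median correction of +17.9 kcal/mol, with four in five from +16.9 kcal/mol to +18.9 kcal/mol; the step told here stands inside that range. To estimate the reaction energy in free energy of a further step of this class, add 17.9 kcal/mol to its electronic reaction energy and allow a margin of 1.0 kcal/mol, that range's farthest reach from its median, which covers at least four in five of the counted steps; the two margins come from how far the corrections scatter; the error of the level itself is in neither. Here the rule by the count of molecules yields -17.7 kcal/mol and the calculation -18.6 kcal/mol: a gap of 0.9 kcal/mol, inside that rule's margin of 2.1 kcal/mol. By the class's median, -35.8 kcal/mol plus 17.9 kcal/mol, the estimate for this step is -17.9 kcal/mol: a gap of 0.7 kcal/mol to the computed -18.6 kcal/mol, inside the class's margin of 1.0 kcal/mol; on this step the class's rule is the closer of the two.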